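`C/[N:6]=[N+:1](\C)[N-:5]C(=O)C(F)(F)F.C1COC([C:9]#[CH:2])O1`

Both reactions join the same three-nitrogen dipole, `C/[N:6]=[N+:1](\C)[N-:5]C(=O)C(F)(F)F`, to a terminal alkyne. In the dipole N5 carries the trifluoroacetyl group, while N1 and N6 each carry a methyl group. The alkyne carbon C2 bears a hydrogen, and C9 bears the group that varies: the 1,3-dioxolan-2-yl ring in `[CH:2]#[C:9]C1OCCO1` and the methoxymethyl chain in `[CH:2]#[C:9]COC`. The two bonds that form are N5-C9 and N6-C2, and the reacting atoms form a ring of five atoms. The change sits on C9, an atom that gains a bond. The carbon attached to C9 bears two ring oxygens in the 1,3-dioxolan-2-yl member and one oxygen in the methoxymethyl member.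

The forecaster reasoned that the branched ring carbon would have to sit beside the trifluoroacetyl group on N5 in the transition state. It reasoned that the methoxymethyl group would present a methylene at that position and could rotate its oxygen away. The forecaster argued that the trifluoroacetyl group would leave the dipole weakly nucleophilic, so that the alkyne would have to contribute electron density of its own. It argued that two oxygens on one carbon would make the 1,3-dioxolan-2-yl alkyne slightly poorer at donating. The forecaster expected the methoxymethyl member to have the lower barrier, and it guessed a figure for the gap.

Unless something else is named, an energy here is an electronic energy at ωB97M-V/def2-TZVP on geometries from B3LYP-D3(BJ)/def2-SVP in the gas phase, and a barrier is counted from the complex of the two partners. On the ordering of the two members: the blind forecast that the methoxymethyl member would have the lower barrier holds: the barrier in electronic energy above the complex of the two partners at ωB97M-V/def2-TZVP//B3LYP-D3(BJ)/def2-SVP in the gas phase for the methoxymethyl member, 15.6 kcal/mol, is lower than that for the 1,3-dioxolan-2-yl member, 16.7 kcal/mol. The blind forecast of 1.5 kcal/mol for the gap by which the methoxymethyl member would lie below the other, both barriers taken in electronic energy above the complex of the two partners at ωB97M-V/def2-TZVP//B3LYP-D3(BJ)/def2-SVP in the gas phase, came out 0.4 kcal/mol too large, which counts as a hit. Read from one member to the other, the barrier in electronic energy above the complex of the two partners at ωB97M-V/def2-TZVP//B3LYP-D3(BJ)/def2-SVP in the gas phase of the 1,3-dioxolan-2-yl member lies 1.1 kcal/mol above that of the methoxymethyl member.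

The transition states come next. The bond orders are of Wiberg's kind, in the IAO basis and the charges are IAO charges, at B3LYP-D3(BJ)/def2-SVP. The group stands on C9. The next bond to ask about is N5-C9, and then N6-C2 at the terminal carbon. Across the pair, the two members are about the same in the share of its change in bond order that N6-C2 has made, the share of its change in bond order that N5-C9 has made, the charge on N6, the charge on N5 and the charge on C2, all at the transition state. The transition state is early in both members. In the 1,3-dioxolan-2-yl member, N6-C2 and N5-C9 are about equally far along at the transition state of the 1,3-dioxolan-2-yl member. At the atom that carries the varied group, the charge on C9 at the transition state of the 1,3-dioxolan-2-yl member, -0.05 e, is more negative than that at the transition state of the methoxymethyl member, -0.02 e.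

Each product is a ring of five atoms holding N1, N5, N6, C2 and C9. For the whole step, the reaction energy in electronic energy between the minima at the two ends of the path at ωB97M-V/def2-TZVP//B3LYP-D3(BJ)/def2-SVP in the gas phase for the methoxymethyl member, -50.7 kcal/mol, is higher than that for the 1,3-dioxolan-2-yl member, -52.8 kcal/mol.

A second pair of barriers completes the case. The methoxymethyl member has a barrier for the methoxymethyl member of 11.6 kcal/mol in electronic energy above the complex of the two partners at B3LYP-D3(BJ)/def2-SVP in the gas phase. The 1,3-dioxolan-2-yl member has a barrier for the 1,3-dioxolan-2-yl member of 13.6 kcal/mol in electronic energy above the complex of the two partners at B3LYP-D3(BJ)/def2-SVP in the gas phase.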